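What can be read off before anything is reckoned? The azide `C[Si](C)(C)[N:7]=[N+:3]=[N-:4]` carries a trimethylsilyl group on N7, N3 stands in the middle, and N4 at the other end carries no group. The alkyne `[CH:8]#[C:2]CC` has an ethyl group on C2 and a hydrogen on C8. Each end of the azide can meet either end of the alkyne, and that is the whole fork.

On the substituted carbon at terminal nitrogen path, `C[Si](C)(C)[N:7]=[N+:3]=[N-:4].CC[C:2]#[CH:8]>>CC[c:2]1[n:4][n:3][n:7]([Si](C)(C)C)[cH:8]1`, the new bonds are N7-C8 and N4-C2, and the product is `CC[c:2]1[cH:8][n:7]([Si](C)(C)C)[n:3][n:4]1`. There the ethyl group sits on C2, and C8 lies between C2 and N7. On the substituted carbon at substituted nitrogen path, `C[Si](C)(C)[N:7]=[N+:3]=[N-:4].CC[C:2]#[CH:8]>>CC[c:2]1[n:7]([Si](C)(C)C)[n:3][n:4][cH:8]1`, the new bonds are N7-C2 and N4-C8, and the product is `CCc1cnnn1[Si](C)(C)C`. There the ethyl group and the silyl group sit on neighbouring ring atoms.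

What should the drawings alone lead one to think? The forecaster reasoned that pairing N4 with C8 would favour the substituted carbon at substituted nitrogen path, but it judged that preference weak for this alkyne. It expected that the ethyl chain and the silyl methyls would repel each other once C2 bonded to N7. It reasoned that on the other path only the hydrogen on C8 would sit next to the silyl group. The forecaster expected that the substituted carbon at terminal nitrogen path would have the lower barrier.

Barriers are counted from the separated molecules; unless something else is named they are given in electronic energy, in the gas phase, at ωB97M-V/def2-TZVP//B3LYP-D3(BJ)/def2-SVP. The blind forecast that the substituted carbon at terminal nitrogen path would have the lower barrier does not hold: the barrier in electronic energy above the separated molecules at ωB97M-V/def2-TZVP//B3LYP-D3(BJ)/def2-SVP in the gas phase on the substituted carbon at substituted nitrogen path, 22.8 kcal/mol, and that on the substituted carbon at terminal nitrogen path, 22.6 kcal/mol, are about the same.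

What do the two saddle points look like, then? One convention comes in here: the bond orders are of Wiberg's kind, in the IAO basis and the charges are IAO charges, at B3LYP-D3(BJ)/def2-SVP. How far have the new bonds come? The transition state is early in both paths. Are the two new bonds of a path equal in length? For one path, N7-C8 at the transition state of the substituted carbon at terminal nitrogen path, 2.16 Å, and N4-C2, 2.16 Å, are about the same, and N7-C8 and N4-C2 are about equally far along at the transition state of the substituted carbon at terminal nitrogen path. For its rival, N4-C8 at the transition state of the substituted carbon at substituted nitrogen path, 2.09 Å, is shorter than N7-C2, 2.22 Å. Does a gap in length put one bond in front? The calculation answers that at the transition state of the substituted carbon at substituted nitrogen path, N4-C8 and N7-C2 are about equally far along.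

And the charges? On the azide ends, the two paths are about the same in the charge on N7 and the charge on N4, all at the transition state. That leaves the alkyne carbons to ask about. One saddle point has a charge of -0.21 e on C8 at the transition state of the substituted carbon at terminal nitrogen path and a charge of -0.04 e on C2. The other has a charge of -0.24 e on C8 at the transition state of the substituted carbon at substituted nitrogen path and a charge of -0.01 e on C2.

What of the two products? The calculation comes to a reaction energy on the substituted carbon at terminal nitrogen path of -66.9 kcal/mol in electronic energy between the separate, relaxed molecules of the two sides at ωB97M-V/def2-TZVP//B3LYP-D3(BJ)/def2-SVP in the gas phase. Its rival shows a reaction energy on the substituted carbon at substituted nitrogen path of -65.9 kcal/mol in electronic energy between the separate, relaxed molecules of the two sides at ωB97M-V/def2-TZVP//B3LYP-D3(BJ)/def2-SVP in the gas phase.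

How wide, in the end, is the gap between the barriers? The barrier in electronic energy above the separated molecules at ωB97M-V/def2-TZVP//B3LYP-D3(BJ)/def2-SVP in the gas phase of the substituted carbon at terminal nitrogen path and that of the substituted carbon at substituted nitrogen path lie 0.2 kcal/mol apart, which counts as about the same. The substituted carbon at terminal nitrogen path and the substituted carbon at substituted nitrogen path lie too close to name a winner. One check remains for a sceptic: the barrier in electronic energy above the separated molecules at B3LYP-D3(BJ)/def2-SVP in the gas phase on the substituted carbon at substituted nitrogen path, 17.3 kcal/mol, and that on the substituted carbon at terminal nitrogen path, 17.2 kcal/mol, are about the same.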